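`Cl[C:3](=[CH2:5])[CH:7]=[O:1].C1C[CH:9]=[CH:8]O1`

Let us start with the bonds. Two bonds have to be made: C5-C8 forms and O1-C9 forms. Nothing is broken outright; the remaining changes sit in bonds that stay in place. C5-C3 drops to a single bond, C7-O1 drops to a single bond, C8-C9 drops to a single bond, and C3-C7 rises to a double bond.

Now we draw the two molecules. One is `Cl[C:3](=[CH2:5])[CH:7]=[O:1]`: a chlorine on C3, a methylene end at C5, and the aldehyde carbon C7 with its oxygen O1. So we have a chain of four atoms, C5, C3, C7 and O1, with two double bonds drawn in it. The other molecule is `C1C[CH:9]=[CH:8]O1`, a five-membered ring with one oxygen, and that ring oxygen is bonded to C8. The product is `Cl[C:3]1=[CH:7][O:1][C@@H:9]2CCO[C@@H:8]2[CH2:5]1`. In it the chlorine is still on C3, O1 is bonded to C9, and C5 is bonded to C8, the carbon that carries the ring oxygen.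

At the saddle point the reacting atoms form a ring of six atoms, and the calculation classes the approach as exo. The geometry of that saddle point, and the geometries of the minima on both sides of it, come from B3LYP-D3(BJ)/def2-SVP in the gas phase.

What do we want to know from here? How high is the climb from the two separate molecules to this saddle point? What does the reaction give back once both bonds are closed? And what does each other level say when it is evaluated on these same structures?

Before any energy goes on the board, one convention: energies are given in electronic energy at B3LYP-D3(BJ)/def2-SVP in the gas phase, unless something else is named, and a barrier is counted from the separated molecules. The geometry's own level yields a 17.0 kcal/mol barrier in electronic energy above the separated molecules at B3LYP-D3(BJ)/def2-SVP in the gas phase. For the whole step we then write down a reaction energy in electronic energy between the separate, relaxed molecules of the two sides at B3LYP-D3(BJ)/def2-SVP in the gas phase that comes to -31.8 kcal/mol.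

We turn to the other levels in the order of their names. The next entry on the board is a 20.0 kcal/mol barrier in electronic energy above the separated molecules at M06-2X/6-31G(d)//B3LYP-D3(BJ)/def2-SVP in the gas phase. Against the geometry's own level, in electronic energy in the gas phase, the change from B3LYP-D3(BJ)/def2-SVP to M06-2X/6-31G(d)//B3LYP-D3(BJ)/def2-SVP raises the barrier, counted from the separated molecules, by 3.0 kcal/mol. Beside it stands a reaction energy in electronic energy between the separate, relaxed molecules of the two sides at M06-2X/6-31G(d)//B3LYP-D3(BJ)/def2-SVP in the gas phase that comes to -37.4 kcal/mol.

Next in the list comes a 23.6 kcal/mol barrier in electronic energy above the separated molecules at M06-2X/def2-TZVP//B3LYP-D3(BJ)/def2-SVP in the gas phase. Here, in electronic energy in the gas phase, the change from B3LYP-D3(BJ)/def2-SVP to M06-2X/def2-TZVP//B3LYP-D3(BJ)/def2-SVP raises the barrier, counted from the separated molecules, by 6.6 kcal/mol. The computed balance of the step is a reaction energy in electronic energy between the separate, relaxed molecules of the two sides at M06-2X/def2-TZVP//B3LYP-D3(BJ)/def2-SVP in the gas phase that comes to -32.4 kcal/mol.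

One level remains, and for it we note a 24.2 kcal/mol barrier in electronic energy above the separated molecules at ωB97M-V/def2-TZVP//B3LYP-D3(BJ)/def2-SVP in the gas phase. For the two sides of the step it has a reaction energy in electronic energy between the separate, relaxed molecules of the two sides at ωB97M-V/def2-TZVP//B3LYP-D3(BJ)/def2-SVP in the gas phase that comes to -31.8 kcal/mol. As for the shift, in electronic energy in the gas phase, the change from B3LYP-D3(BJ)/def2-SVP to ωB97M-V/def2-TZVP//B3LYP-D3(BJ)/def2-SVP raises the barrier, counted from the separated molecules, by 7.2 kcal/mol.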